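`[CH2:9]=[S+:8][O-:3].C[C:2](C)=[CH:4]c1ccncc1>>C[C:2]1(C)[CH2:9][S:8][O:3][C@@H:4]1c1ccncc1`

`[CH2:9]=[S+:8][O-:3].C[C:2](C)=[CH:4]c1ncco1>>C[C:2]1(C)[CH2:9][S:8][O:3][C@@H:4]1c1ncco1`

Taken from left to right as drawn, the one reaction is a 1,3-dipolar cycloaddition of a sulfine (a thiocarbonyl oxide) to an alkene and so is the other.

The single change between the two structures lies in the group on C4: a 4-pyridyl group in the 4-pyridyl member, an oxazol-2-yl group in the oxazol-2-yl member. The left-hand side of each reaction holds two molecules. One is the sulfine, common to both members, with a C9-S8 double bond, O3 bonded to S8, a formal positive charge on S8 and a formal negative charge on O3. The other is an alkene with a C2-C4 double bond, two methyl groups on C2, and one hydrogen and the varied group on C4. The right-hand side holds one neutral molecule with a ring of five atoms, running C2, C9, S8, O3, C4 and back to C2. The bonds C9-C2 and O3-C4 are new there. C9-S8 drops to a single bond, C2-C4 drops to a single bond, and both formal charges are gone. The 4-pyridyl group is a ring of six atoms with one nitrogen, joined to C4 through the carbon opposite that nitrogen. The oxazol-2-yl group is a ring of five atoms with one oxygen and one nitrogen, joined to C4 through the carbon between them. On the left-hand side the group sits on the alkene carbon C4, and on the right-hand side on the ring carbon C4: on each side, directly on an atom whose bonds change.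

Neither kind of energy has structures of its own: structures and harmonic frequencies are those of B3LYP-D3(BJ)/def2-SVP; two reaction energies within 1.0 kcal/mol of each other are too close to call; otherwise the more negative one is named as the lower; both reaction energies are defined alike: the difference between the separate, relaxed molecules of the two sides, with the left-hand side subtracted; the four reaction energies are computed at B3LYP-D3(BJ)/def2-SVP for the gas phase; each free energy is that of ideal gases at 1 atm and 298.15 K; both reactions join two molecules into one; the entropy lost with the free motion of two molecules enters only the free energy, with a plus sign. The reaction energies in electronic energy are -43.5 kcal/mol (the 4-pyridyl member) and -38.1 kcal/mol (the oxazol-2-yl member); the 4-pyridyl member's reaction energy is the lower of the two, by 5.4 kcal/mol. The 4-pyridyl member's reaction energy in free energy amounts to -24.8 kcal/mol, the oxazol-2-yl member's to -19.5 kcal/mol: the 4-pyridyl member is lower in reaction energy by 5.3 kcal/mol. The difference, the oxazol-2-yl member's reaction energy less the 4-pyridyl member's, is what a formal exchange would cost or give: the oxazol-2-yl member's reaction forwards together with the 4-pyridyl member's backwards. On going from electronic energy to free energy the reaction energy of the 4-pyridyl member shifts by +18.7 kcal/mol, the one of the oxazol-2-yl member by +18.6 kcal/mol; with its sign, the difference is +5.4 kcal/mol before and +5.3 kcal/mol after the change, 0.1 kcal/mol apart. Within the class (480 counted pairs from 376 reactions), this change of the kind of energy shifts a reaction energy by 18.6 kcal/mol and the difference within a pair by 0.5 kcal/mol, median sizes; in eight pairs out of ten the difference changes by at most 1.0 kcal/mol; 374 pairs can be ranked in electronic energy, and in free energy the ranking is unchanged in 337, reversed in none and lost, as too close, in 37; that count includes this pair. If the pair is a new one of this class, take the difference in free energy to be its value in electronic energy: within 1.0 kcal/mol of that value eight times out of ten; the ranking is kept in 337 of 374 ranked pairs; single reaction energies are shifted at least twice as much, 18.6 kcal/mol against 0.5 kcal/mol in the median; the accuracy of the harmonic treatment is not what these counts test. This pair's own difference changes by 0.1 kcal/mol between the two settings, within the rule's 1.0 kcal/mol; in electronic energy as in free energy, the lower reaction energy belongs to the 4-pyridyl member.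

How often such an estimate holds was counted on some computed cases of the class; for further cases it may hold less often.

The def2-SVP basis is too small for the bonds of oxidised sulfur. The electronic reaction energies are better taken from ωB97M-V/def2-TZVP, which on the same geometries gives -35.6 kcal/mol for the 4-pyridyl member and -31.0 kcal/mol for the oxazol-2-yl member.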